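What does the dioxirane do to this pyridine, and how high is the barrier of that step?

Here is the drawing, and the place to begin is what sits at its reacting atoms: `Clc1cccc(-c2cc[n:4]cc2)c1.[CH2:8]1[O:9][O:2]1>>Clc1cccc(-c2cc[n+:4]([O-:9])cc2)c1.[CH2:8]=[O:2]`. As drawn, from left to right, this step is an oxidation of a pyridine at nitrogen to its N-oxide by a dioxirane.

Take the pyridine. Its six-membered ring holds one nitrogen. That nitrogen, N4, carries no substituent and no formal charge, and each of its two neighbours in the ring is a carbon bearing one hydrogen. The ring carbon para to N4 bears a phenyl ring, and this phenyl ring has a chlorine meta to the bond that joins the two rings.

The other molecule is a three-membered ring of one carbon and two oxygens. Its carbon, C8, bears two hydrogens and is bonded to both O2 and O9, and these two oxygens are bonded to each other. All three ring bonds are drawn single, and neither oxygen has a formal charge.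

Now the changes between these atoms. N4-O9 forms, joining the nitrogen to one oxygen of the small ring. O9-O2 breaks, and O9-C8 breaks as well, which leaves O9 bonded to N4 alone. O2-C8 rises to a double bond.

What is new at the end is the bond from N4 to O9, with a formal positive charge on N4 and a formal negative charge on O9, and a separate molecule of formaldehyde made of C8 and O2.

The two barriers told here count from the separated molecules; in this class two molecules meet at the saddle point; all at B3LYP-D3(BJ)/def2-SVP, geometries and harmonic frequencies too, as ideal gases at 298.15 K and 1 atm each. From electronic to Gibbs free energy a barrier adds three changes: zero-point energy, thermal enthalpy, and entropy times minus the temperature. The electronic barrier of this step, 10.1 kcal/mol, becomes 20.4 kcal/mol in free energy: the correction amounts to +10.3 kcal/mol. +10.4 kcal/mol is the entropy term by itself: where two molecules moved and turned freely, one unit does so at the saddle point, and the rest has become vibration. 33 of this class's steps give a median correction of +11.9 kcal/mol; their middle four fifths span +9.9 kcal/mol to +12.5 kcal/mol; the step told here lies inside that range. With only the electronic barrier of a further step in hand: add 11.9 kcal/mol, keep 2.0 kcal/mol as margin; at least four of five counted steps lay inside. 10.1 kcal/mol plus 11.9 kcal/mol makes 22.0 kcal/mol; computed: 20.4 kcal/mol; the gap, 1.6 kcal/mol, lies inside the margin.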